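What happens, bond by bond, when these two molecules react: `C[C:1]1=[N+:4]([O-:9])CCC1.C/[CH:6]=[CH:5]\C=O>>C[C@:1]12CCC[N:4]1[O:9][C@@H:6](C)[C@H:5]2C=O`?

Let us begin with the bonds that have to be made and broken. C1-C5 forms and O9-C6 forms, and no bond breaks as drawn. C1-N4 drops to a single bond, and C5-C6 drops to a single bond.

Now read the structures slowly, one at a time. The left-hand molecule is `C[C:1]1=[N+:4]([O-:9])CCC1`. Its ring holds five atoms, one of them a nitrogen. In this molecule N4 carries a positive formal charge, and O9, bonded to N4, carries a negative one. C1 is joined to N4 by the double bond and also bears a methyl group. The other molecule is `C/[CH:6]=[CH:5]\C=O`. Here C5 and C6 are joined by the double bond, C6 bears a methyl group and C5 bears a formyl group. On the right of the arrow stands `C[C@@H:6]1[O:9][N:4]2CCC[C@:1]2(C)[C@@H:5]1C=O`, which has two five-membered rings sharing one bond. In it, O9 is bonded to C6, C5 is bonded to C1, and the formyl group stays on C5.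

As drawn, from left to right, this step is a 1,3-dipolar cycloaddition of a nitrone to an alkene.

The transition state on this path is endo, with the formyl group turned s-trans to the reacting C5-C6 double bond.

We need two conventions for the walk along the path. For the energies, unless the sentence names something else, read every energy as electronic energy at B3LYP-D3(BJ)/def2-SVP in the gas phase and every barrier as measured from the complex of the two partners. For the bonds, the bond orders are of Wiberg's kind, in the IAO basis.

With those in hand, we can follow C1, C5, O9 and C6 from the reactant end of the path toward the product end. Stop on the way and look at the distances between C1 and C5 and between O9 and C6. In the calculation, the point at 25% of the stretch of the path in which the bonds change has an electronic energy at B3LYP-D3(BJ)/def2-SVP in the gas phase of 8.1 kcal/mol above the complex of the two partners, with 2.63 Å for C1-C5 (bond order 0.08), 2.18 Å for O9-C6 (0.20).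

Where does the transition state lie? The transition state lies at 56% of the stretch of the path in which the bonds change.

How high is that saddle point? Computed, it carries a barrier of 15.3 kcal/mol in electronic energy above the complex of the two partners at B3LYP-D3(BJ)/def2-SVP in the gas phase. Right beside it stands a barrier of 15.5 kcal/mol in electronic energy above the complex of the two partners at ωB97M-V/def2-TZVP//B3LYP-D3(BJ)/def2-SVP in the gas phase.

How far have the two forming bonds come at the transition state? Early or late is judged here by the bond orders: on average the two forming bonds have come 46% of their way at the transition state (early under 40%, late over 60%), which makes it central; the place on the way, in per cent of the stretch, is a second measure.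

The path has a single stage.

Beyond the transition state, the bonds to look at are still C1-C5 and O9-C6. On the computed path, the point at 96% of the stretch of the path in which the bonds change has an electronic energy at B3LYP-D3(BJ)/def2-SVP in the gas phase of 0.2 kcal/mol below the complex of the two partners, with 1.77 Å for C1-C5 (bond order 0.81), 1.48 Å for O9-C6 (0.88).

Then, the point at 96% of that stretch is not the path's end: its energy stands 5.6 kcal/mol above the minimum at the product end of the path. The computed step has a reaction energy that comes to -5.8 kcal/mol in electronic energy between the minima at the two ends of the path at B3LYP-D3(BJ)/def2-SVP in the gas phase. B3LYP-D3(BJ)/def2-SVP puts this step's reaction energy too high: on the same geometries ωB97M-V/def2-TZVP gives -14.9 kcal/mol.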